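Which groups sit on or next to the reacting atoms? The step is drawn as `[CH:9]#[N+:7][O-:8].FC(F)(F)[C:6](C(F)(F)F)=[O:2]>>FC(F)(F)[C:6]1(C(F)(F)F)[O:8][N:7]=[CH:9][O:2]1`. Two trifluoromethyl groups stand on C6, the carbonyl carbon of `[O:2]=[C:6](C(F)(F)F)C(F)(F)F`, and O2 is doubly bonded to C6 and bears nothing else. In `[CH:9]#[N+:7][O-:8]` the carbon C9 carries one hydrogen as its only substituent.

The step drawn here, read from left to right, is a 1,3-dipolar cycloaddition of a nitrile oxide to a carbonyl group.

Which atoms of the one molecule meet which atoms of the other? The nitrile oxide has two ends, C9 and O8, with N7 between them. C9 is triply bonded to N7, N7 bears the formal positive charge, and O8, singly bonded to N7, bears the formal negative charge. The carbonyl group has its two ends in C6 and O2. As drawn, C9 meets O2, the carbon end of the nitrile oxide joining the carbonyl oxygen, and O8 meets C6, the oxygen end joining the carbonyl carbon.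

Which bonds change? Two bonds form: C9-O2 and O8-C6. C9-N7 drops to a double bond, and O2-C6 drops to a single bond. At the saddle point the reacting atoms form a ring of five atoms.

What is new in the product? In `FC(F)(F)[C:6]1(C(F)(F)F)[O:2][CH:9]=[N:7][O:8]1` the two new bonds close a neutral ring. C6 now bears O2 and O8 beside its two trifluoromethyl groups, C9 bears O2 beside its hydrogen, and the formal charges on N7 and O8 are gone.

Both barriers are electronic energies in the gas phase, counted from the separated molecules, on geometries from B3LYP-D3(BJ)/def2-SVP.

This step's barrier reads 10.6 kcal/mol at B3LYP/def2-SVP and 5.7 kcal/mol at B3LYP-D3(BJ)/def2-SVP, a move by -4.9 kcal/mol. The class's own record, 42 steps computed alike: a median move of -5.4 kcal/mol, eight of ten from -6.5 kcal/mol to -4.8 kcal/mol: this step lies inside that span. A next step of this class computed alike: its barrier at B3LYP/def2-SVP plus the class's median, give or take 1.1 kcal/mol, is what to expect at B3LYP-D3(BJ)/def2-SVP: it held in eight of ten or more of these steps. This step's own sum, 5.2 kcal/mol, misses its barrier at B3LYP-D3(BJ)/def2-SVP by 0.5 kcal/mol: within the allowance; taken as it is, the barrier at B3LYP/def2-SVP misses that at B3LYP-D3(BJ)/def2-SVP by 4.9 kcal/mol; this step is one of the 42 steps counted.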